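Question: by which four paths can the diene `FC(F)(F)[C:3]([CH:2]=[CH2:5])=[CH2:7]` and the nitroalkene `C/[CH:4]=[CH:8]/[N+](=O)[O-]` combine, and how do the computed barriers of these paths compare?

All four paths share the same starting molecules and the same kind of change. The diene carries a trifluoromethyl group on C3, with methylene ends at C5 and C7. The alkene carries a methyl group on C4 and a nitro group on C8. In every path two new carbon-carbon bonds join the ends of the diene to C4 and C8, C2-C3 rises to a double bond, the double bonds C2-C5, C3-C7 and C4-C8 drop to single bonds, and a cyclohexene results. In every path the reacting atoms form a ring of six atoms at the transition state.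

The fork lies in which end meets which alkene carbon. In the two para paths C5-C8 forms and C7-C4 forms, as in `FC(F)(F)[C:3]([CH:2]=[CH2:5])=[CH2:7].C/[CH:4]=[CH:8]/[N+](=O)[O-]>>C[C@H:4]1[CH2:7][C:3](C(F)(F)F)=[CH:2][CH2:5][C@@H:8]1[N+](=O)[O-]`. In the two meta paths C5-C4 forms and C7-C8 forms, which leads to `C[C@H]1CC=C(C(F)(F)F)C[C@@H]1[N+](=O)[O-]` on the exo meta path. Each pairing comes in an exo and an endo shape of the transition state. Three things are open. How long are the two new bonds at each saddle point? How high is each barrier from the common zero? Do the reaction energies set the paths apart?

Geometry comes first. On the exo para path, C7-C4 at the transition state of the exo para path, 2.13 Å, is shorter than C5-C8, 2.37 Å. On the endo para path, C5-C8 at the transition state of the endo para path, 2.39 Å, is longer than C7-C4, 2.16 Å. Turning to the other pairing, on the exo meta path C7-C8 at the transition state of the exo meta path, 2.33 Å, is longer than C5-C4, 2.18 Å. For its endo partner, C5-C4 at the transition state of the endo meta path, 2.21 Å, is shorter than C7-C8, 2.34 Å. As for the position along the path, the transition state is early in all four paths.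

How is the charge spread over the four bonding carbons? For what follows, charges are IAO charges and bond orders are Wiberg bond orders in the IAO basis, at B3LYP-D3(BJ)/def2-SVP. The exo para saddle point carries a charge of -0.25 e on C7 at the transition state of the exo para path and a charge of -0.09 e on C4. The exo meta saddle point carries a charge of -0.25 e on C5 at the transition state of the exo meta path and a charge of -0.08 e on C4.

Now the energies; what follows is electronic energy at ωB97M-V/def2-TZVP on geometries from B3LYP-D3(BJ)/def2-SVP in the gas phase wherever nothing else is named, with each barrier counted from the separated molecules. The exo para path has a 16.0 kcal/mol barrier in electronic energy above the separated molecules at ωB97M-V/def2-TZVP//B3LYP-D3(BJ)/def2-SVP in the gas phase on the exo para path. The endo para path comes to a 17.0 kcal/mol barrier in electronic energy above the separated molecules at ωB97M-V/def2-TZVP//B3LYP-D3(BJ)/def2-SVP in the gas phase on the endo para path. Between the two meta shapes, the barrier in electronic energy above the separated molecules at ωB97M-V/def2-TZVP//B3LYP-D3(BJ)/def2-SVP in the gas phase on the endo meta path, 17.4 kcal/mol, is higher than that on the exo meta path, 15.8 kcal/mol. The four values span a range of 1.6 kcal/mol between the lowest and the highest value of the barrier in electronic energy above the separated molecules at ωB97M-V/def2-TZVP//B3LYP-D3(BJ)/def2-SVP in the gas phase in the series.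

Do the products tell the paths apart? The calculation places them in rising order of the reaction energy in electronic energy between the separate, relaxed molecules of the two sides at ωB97M-V/def2-TZVP//B3LYP-D3(BJ)/def2-SVP in the gas phase: the endo para path, -51.8 kcal/mol, and the exo para path, -51.8 kcal/mol, and the endo meta path, -51.6 kcal/mol, and the exo meta path, -51.6 kcal/mol, about the same.

What remains is the pair of exo paths. Here the barrier in electronic energy above the separated molecules at ωB97M-V/def2-TZVP//B3LYP-D3(BJ)/def2-SVP in the gas phase of the exo meta path and that of the exo para path lie 0.2 kcal/mol apart, which counts as about the same. For the verdict, the exo meta path and the exo para path lie too close to name a winner.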